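`CC(=O)OC[N+:9]([BH-:1](C)C)=[CH2:6]`

A: Both reactions share one core. A boron, B1, carries two methyl groups and the hydrogen H1 and is bonded to N9, and N9 is double-bonded to the methylene carbon C6. As drawn, B1 bears the negative formal charge and N9 the positive one. The acetoxymethyl member shows it: `CC(=O)OC[N+:9]([BH-:1](C)C)=[CH2:6]>>CC(=O)OC[N:9]([B:1](C)C)[CH3:6]`. H1 moves from boron to carbon in the same step: H1-C6 forms, B1-H1 breaks, and C6-N9 drops to a single bond. Both formal charges are gone in the product.

B: And the one thing that differs?

A: The group on N9. It is acetoxymethyl above and isobutyl here: `[CH2:6]=[N+:9](CC(C)C)[BH-:1](C)C`. N9 is bonded to both B1 and C6, the two atoms between which H1 travels. The varied group therefore sits directly next to both ends of the hydrogen's path, on the atom that links them.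

B: Then three things are open. How high is the barrier in each member? What do the bonds to H1 look like at each transition state? And where does each step end?

A: Take the barrier. For the energies, the level is ωB97M-V/def2-TZVP//B3LYP-D3(BJ)/def2-SVP in the gas phase and the energies are given in electronic energy, unless something else is named; a barrier is counted from the reactant at its lowest located minimum. In the calculation, going from the acetoxymethyl member to the isobutyl member raises the barrier in electronic energy above the reactant at its lowest located minimum at ωB97M-V/def2-TZVP//B3LYP-D3(BJ)/def2-SVP in the gas phase by 3.1 kcal/mol, from 24.2 kcal/mol to 27.3 kcal/mol.

B: Now the two transition states. C6 stands next to N9 and carries H1-C6, so let us start there, then go on to B1-H1. Where does each member stand on its path, and what has happened to each bond?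

A: For the bonds, bond orders are Wiberg bond orders in the IAO basis, at B3LYP-D3(BJ)/def2-SVP. On the position along the path, the transition state is early in both members. Bond by bond, the two members are about the same in the mean share of their change in bond order that the two forming and breaking bonds have made, the share of its change in bond order that H1-C6 has made, the share of its change in bond order that B1-H1 has made and the synchronicity, all at the transition state.

B: Then look at the far end of the path. Each product has a neutral boron bonded to N9, and C6 has become a methyl group on N9. How do the two products stand against their reactants?

A: At that end of the step, the reaction energy in electronic energy between the reactant and the product, each at its lowest located minimum at ωB97M-V/def2-TZVP//B3LYP-D3(BJ)/def2-SVP in the gas phase for the isobutyl member, -35.1 kcal/mol, is higher than that for the acetoxymethyl member, -39.5 kcal/mol.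

B: And the two barriers at the level of the geometries?

A: There, the barrier in electronic energy above the reactant at its lowest located minimum at B3LYP-D3(BJ)/def2-SVP in the gas phase for the isobutyl member, 28.0 kcal/mol, is higher than that for the acetoxymethyl member, 25.4 kcal/mol.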